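`C[N+:3](=[CH2:10])[CH-:9]/[CH:4]=[C:6](/c1cccc(Cl)c1)[CH3:7]`

Look for two bonds in this step, H7-C10 to be made and H7-C7 to be broken: `C[N+:3](=[CH2:10])[CH-:9]/[CH:4]=[C:6](/c1cccc(Cl)c1)[CH3:7]>>C[N:3]([CH3:10])/[CH:9]=[CH:4]\[C:6](c1cccc(Cl)c1)=[CH2:7]`. The step drawn here, read from left to right, is a [1,6] shift of hydrogen from a methyl group, cis to the dipole on the far carbon of the vinyl group, to the methylene end of a vinyl azomethine ylide, giving an N-methyl-1-aminodiene. What is the molecule on the left? It is the ylide, with a formal plus charge on N3 and a formal minus charge on C9. N3 carries a methyl group, a double bond to the methylene carbon C10, and a single bond to C9. C9 is joined to C4, and C4 is double-bonded to C6. What sits on C6? You find a phenyl ring with chlorine at a meta position, and the methyl carbon C7, which holds H7. Now the right-hand side: a neutral molecule with no formal charges, a diene carrying an amino group on its end carbon C9. H7 passes from C7 to C10: H7-C10 is the new bond, and H7-C7 is lost. N3-C10 drops to a single bond, and C10 is now a methyl group, the second one on N3. C4-C9 rises to a double bond, with N3 and C6 drawn cis across it. C6-C4 drops to a single bond. C7-C6 rises to a double bond, and C7 is now a terminal methylene group. Each reaction energy is taken between the reactant and the product, each at its lowest located minimum; the comparison is of electronic energies in the gas phase; one set of geometries, optimised at B3LYP-D3(BJ)/def2-SVP, serves both levels. At M06-2X/def2-TZVP this step's reaction energy is -21.3 kcal/mol; at ωB97M-V/def2-TZVP it is -23.9 kcal/mol; the shift is -2.6 kcal/mol. Among the 127 steps counted for this class, the median shift is -1.7 kcal/mol and eight of ten fall between -2.6 kcal/mol and -1.0 kcal/mol; this step is among those counted and lies at the lower end of that span. As to a further step of the class, the reaction energy at ωB97M-V/def2-TZVP is estimated as the one at M06-2X/def2-TZVP less 1.7 kcal/mol, give or take 0.9 kcal/mol, that span's farthest reach from its median; that margin is on the change of level alone; the margin, 0.9 kcal/mol, is more than half of the median's 1.7 kcal/mol: the rule tells which way the reaction energy shifts rather than by how much. For this step the rule yields -21.3 kcal/mol less 1.7 kcal/mol, that is -23.0 kcal/mol, where ωB97M-V/def2-TZVP gives -23.9 kcal/mol; the difference, 0.9 kcal/mol, is inside the margin; the rule aside, 2.6 kcal/mol separates the value at M06-2X/def2-TZVP from the value at ωB97M-V/def2-TZVP.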